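The reactant `C=C/[CH:4]=[CH:3]\[CH:1]=[CH:8]/[CH2:6]Cc1ccccc1` is an open chain with three double bonds in a row. A vinyl group sits on C4. C4 carries a double bond to C3, C3 is joined by a single bond to C1, and C1 carries a double bond to C8. Next to C8 stands C6, a methylene carbon that bears a benzyl group and two hydrogens, one of them H6.

What has to change? In the product `C=C[CH2:4]/[CH:3]=[CH:1]\[CH:8]=[CH:6]\Cc1ccccc1`, the former H6 stands on C4, which has become a methylene carbon beside the vinyl group. H6-C4 forms and H6-C6 breaks. C6-C8 rises to a double bond and C1-C3 rises to a double bond, while C8-C1 drops to a single bond and C3-C4 drops to a single bond. The benzyl group now sits on a carbon of the new double bond.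

How high is the saddle point that lies between these two structures? Energies are given in electronic energy at ωB97M-V/def2-TZVP//B3LYP-D3(BJ)/def2-SVP in the gas phase, unless something else is named, and a barrier is counted from the reactant at its lowest located minimum. For this shift of H6 from C6 to C4, the calculation gives a barrier of 43.1 kcal/mol in electronic energy above the reactant at its lowest located minimum at ωB97M-V/def2-TZVP//B3LYP-D3(BJ)/def2-SVP in the gas phase.

Is that the one way to count the climb? The path through the saddle point ends, on the reactant side, in a minimum, and this minimum is a starting point of its own. Counted from there, the same saddle point has a barrier of 36.2 kcal/mol in electronic energy above the minimum at the reactant end of the path at ωB97M-V/def2-TZVP//B3LYP-D3(BJ)/def2-SVP in the gas phase.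

Does the height depend on the method that evaluates the energy? Four levels can be set side by side. With the saddle point and the minima on both sides kept as optimised at B3LYP-D3(BJ)/def2-SVP, the barrier in electronic energy above the reactant at its lowest located minimum in the gas phase comes to 41.3 kcal/mol at B3LYP-D3(BJ)/def2-SVP, 42.3 kcal/mol at B3LYP/6-31G(d), 43.9 kcal/mol at M06-2X/def2-TZVP and 43.1 kcal/mol at ωB97M-V/def2-TZVP.

How far does each step away from the level of the geometry move the number? In the calculation, going from B3LYP-D3(BJ)/def2-SVP to B3LYP/6-31G(d)//B3LYP-D3(BJ)/def2-SVP, in electronic energy in the gas phase, moves the barrier, counted from the reactant at its lowest located minimum, by 0.9 kcal/mol, which counts as about the same. Next, going from B3LYP-D3(BJ)/def2-SVP to M06-2X/def2-TZVP//B3LYP-D3(BJ)/def2-SVP, in electronic energy in the gas phase, raises the barrier, counted from the reactant at its lowest located minimum, by 2.6 kcal/mol.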